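`O=C[C:5]1=[C:3](C(F)(F)F)[C@@H:9]2CC[C@H:1]1[C:2]2=[O:8]`

Two bonds have to break, C9-C2 and C1-C2, and both belong to the one carbon that carries O8. When they are gone, C2 and O8 leave as carbon monoxide, `[C-]#[O+]`, with C2-O8 rising to a triple bond. In the ring that stays, C9-C3 rises to a double bond, C5-C1 rises to a double bond, and C3-C5 drops to a single bond. Written out for the formyl member, the whole change is `O=C[C:5]1=[C:3](C(F)(F)F)[C@@H:9]2CC[C@H:1]1[C:2]2=[O:8]>>O=C[C:5]1=[CH:1]CC[CH:9]=[C:3]1C(F)(F)F.[C-:2]#[O+:8]`.

Every starting material in this series is a six-membered carbon ring with a one-carbon ketone bridge across it, and every product is a six-membered ring with two double bonds, such as `O=C[C:5]1=[CH:1]CC[CH:9]=[C:3]1C(F)(F)F`. C1 and C9 are the two ends of the bridge. They are also joined through two methylene carbons, and that chain appears nowhere in the list of changing bonds. C3 is joined to C9 and C5 is joined to C1, so each carbon that loses its bond to C2 has an alkene carbon as a neighbour. C3 carries a trifluoromethyl group in all four members.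

What differs from member to member is the group on C5, which stands on the alkene carbon next to C1. The four starting materials are the formyl compound `O=C[C:5]1=[C:3](C(F)(F)F)[C@@H:9]2CC[C@H:1]1[C:2]2=[O:8]`, the cyanomethyl compound `N#CC[C:5]1=[C:3](C(F)(F)F)[C@@H:9]2CC[C@H:1]1[C:2]2=[O:8]`, the ethoxycarbonyl compound `CCOC(=O)[C:5]1=[C:3](C(F)(F)F)[C@H:9]2CC[C@@H:1]1[C:2]2=[O:8]` and the acetoxymethyl compound `CC(=O)OC[C:5]1=[C:3](C(F)(F)F)[C@H:9]2CC[C@@H:1]1[C:2]2=[O:8]`. As drawn, they fall into two pairs. Formyl and ethoxycarbonyl put a carbonyl carbon directly on C5; one has a hydrogen on that carbonyl, the other an ethoxy group. Cyanomethyl and acetoxymethyl put a methylene carbon on C5; one holds a cyano group there, the other an oxygen that leads on to an acetyl carbonyl.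

A chemist planning to make any of these wants to know a few plain things. How high is the climb to lose carbon monoxide? How far have the two bonds to C2 gone at the top of that climb? And which measurable feature of the top changes from member to member along with its height?

For the energies, what follows is electronic energy at ωB97M-V/def2-TZVP on geometries from B3LYP-D3(BJ)/def2-SVP in the gas phase wherever nothing else is named, with each barrier counted from the reactant at its lowest located minimum. Carbon monoxide has to leave from all four, and the calculation ranks the climbs in rising order of the barrier in electronic energy above the reactant at its lowest located minimum at ωB97M-V/def2-TZVP//B3LYP-D3(BJ)/def2-SVP in the gas phase: the ethoxycarbonyl member, 35.0 kcal/mol, and the formyl member, 35.1 kcal/mol, about the same; the cyanomethyl member, 37.1 kcal/mol, and the acetoxymethyl member, 37.3 kcal/mol, about the same. Across the series the computed spread is a range of 2.3 kcal/mol between the lowest and the highest value of the barrier in electronic energy above the reactant at its lowest located minimum at ωB97M-V/def2-TZVP//B3LYP-D3(BJ)/def2-SVP in the gas phase in the series. Beside it stands a range of 2.8 kcal/mol between the lowest and the highest value of the barrier in electronic energy above the reactant at its lowest located minimum at B3LYP-D3(BJ)/def2-SVP in the gas phase in the series.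

Does the energy of the whole reaction, from the ketone to the two separated products, run along with the climb? In rising order of the reaction energy in electronic energy between the separate, relaxed molecules of the two sides at ωB97M-V/def2-TZVP//B3LYP-D3(BJ)/def2-SVP in the gas phase: the ethoxycarbonyl member, 5.8 kcal/mol, and the cyanomethyl member, 5.9 kcal/mol, and the formyl member, 6.2 kcal/mol, about the same; the acetoxymethyl member, 8.0 kcal/mol.

Next comes the transition state itself. For what follows, by bond order is meant the Wiberg bond order in the IAO basis, at B3LYP-D3(BJ)/def2-SVP. The transition state is central in all four members. In the calculation, the two breaking bonds have made 58% of their change in bond order on average at the transition state of the formyl member, and the two breaking bonds have made 58% of their change in bond order on average at the transition state of the ethoxycarbonyl member. For the two members with a methylene carbon on C5, the two breaking bonds have made 56% of their change in bond order on average at the transition state of the acetoxymethyl member, and the two breaking bonds have made 56% of their change in bond order on average at the transition state of the cyanomethyl member.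

How evenly do the two bonds to C2 go? In rising order of the synchronicity at the transition state: the formyl member, 0.86; the ethoxycarbonyl member, 0.94, and the cyanomethyl member, 0.96, and the acetoxymethyl member, 0.97, about the same. Now each of those bonds on its own. C9-C2 is further along than C1-C2 at the transition state of the formyl member. Of the methylene pair, C1-C2 and C9-C2 are about equally far along at the transition state of the acetoxymethyl member, and at the transition state of the cyanomethyl member, C1-C2 and C9-C2 are about equally far along.

That leaves the distances, which can be read straight from the optimised structures. Start with the bond from C2 to the carbon next to C3. In rising order of the length of C9-C2 at the transition state: the cyanomethyl member, 2.05 Å, and the acetoxymethyl member, 2.07 Å, about the same; the ethoxycarbonyl member, 2.17 Å; the formyl member, 2.25 Å. Does the barrier go along with this distance?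

Among the four members, in every pair that differs in both, the lower barrier in electronic energy above the reactant at its lowest located minimum at ωB97M-V/def2-TZVP//B3LYP-D3(BJ)/def2-SVP in the gas phase goes with the longer C9-C2 distance at the transition state.

Now the other bond, C1-C2, on the side of the varied group. In rising order of the length of C1-C2 at the transition state: the formyl member, 1.99 Å; the ethoxycarbonyl member, 2.05 Å; the acetoxymethyl member, 2.12 Å, and the cyanomethyl member, 2.13 Å, about the same. And does the barrier go along with this second distance?

Among the four members, in every pair that differs in both, the lower barrier in electronic energy above the reactant at its lowest located minimum at ωB97M-V/def2-TZVP//B3LYP-D3(BJ)/def2-SVP in the gas phase goes with the shorter C1-C2 distance at the transition state.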